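How high is the barrier of the step below, and how far does that number differ from one level of theory to another?

The step as drawn is `C[N:4]1[C:8](=O)[CH2:9][C@:7]1(C)c1ccoc1>>C[N:4]=[C:8]=O.C[C:7](c1ccoc1)=[CH2:9]`. On the left, N4 carries a methyl group and C8 carries the carbonyl oxygen. C7 carries a second methyl group and a furan ring, and C9 is a methylene carbon. C8 and C7 are each bonded to both N4 and C9, and these four atoms make up a four-membered ring. Reading across the arrow, C9-C8 breaks and C7-N4 breaks. C9-C7 rises to a double bond, and N4-C8 rises to a double bond. The right side therefore holds two molecules: the isocyanate, which keeps N4 and C8, and the alkene, which keeps C7 and C9 with the furan ring and the methyl group on C7.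

As drawn, from left to right, this step is a [2+2] cycloreversion of a beta-lactam to an alkene and an isocyanate.

The saddle point and the minima on both sides were optimised at B3LYP-D3(BJ)/def2-SVP in gas phase, and each other level is a single point on those geometries. Two questions are open. How high is the saddle point above the reactant at each level? And how far apart in energy are the two sides of the equation?

Here the level is B3LYP-D3(BJ)/def2-SVP in the gas phase, energies are told in electronic energy and a barrier is measured from the reactant at its lowest located minimum, save where something else is named. For the saddle point, the calculation finds a barrier of 44.0 kcal/mol in electronic energy above the reactant at its lowest located minimum at B3LYP-D3(BJ)/def2-SVP in the gas phase. The first single point keeps the basis set and takes another functional, and it yields a barrier of 50.5 kcal/mol in electronic energy above the reactant at its lowest located minimum at PBE0-D3(BJ)/def2-SVP//B3LYP-D3(BJ)/def2-SVP in the gas phase. The two remaining single points use a third functional on two other basis sets. One of them yields a barrier of 50.0 kcal/mol in electronic energy above the reactant at its lowest located minimum at ωB97X-D/6-311+G(d,p)//B3LYP-D3(BJ)/def2-SVP in the gas phase. The other yields a barrier of 49.9 kcal/mol in electronic energy above the reactant at its lowest located minimum at ωB97X-D/def2-TZVP//B3LYP-D3(BJ)/def2-SVP in the gas phase.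

Now the right side of the equation against the left, with the levels in the same order. The optimisation level assigns the step a 17.1 kcal/mol reaction energy in electronic energy between the separate, relaxed molecules of the two sides at B3LYP-D3(BJ)/def2-SVP in the gas phase. The first single point assigns it a 25.8 kcal/mol reaction energy in electronic energy between the separate, relaxed molecules of the two sides at PBE0-D3(BJ)/def2-SVP//B3LYP-D3(BJ)/def2-SVP in the gas phase. The second comes to a 20.0 kcal/mol reaction energy in electronic energy between the separate, relaxed molecules of the two sides at ωB97X-D/6-311+G(d,p)//B3LYP-D3(BJ)/def2-SVP in the gas phase. The third comes to a 17.7 kcal/mol reaction energy in electronic energy between the separate, relaxed molecules of the two sides at ωB97X-D/def2-TZVP//B3LYP-D3(BJ)/def2-SVP in the gas phase.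

What remains is the size of each shift in the barrier, again in the same order.

For the first single point, set against B3LYP-D3(BJ)/def2-SVP, PBE0-D3(BJ)/def2-SVP//B3LYP-D3(BJ)/def2-SVP raises the barrier, counted from the reactant at its lowest located minimum, by 6.5 kcal/mol; both barriers are in electronic energy in the gas phase. For the second, set against B3LYP-D3(BJ)/def2-SVP, ωB97X-D/6-311+G(d,p)//B3LYP-D3(BJ)/def2-SVP raises the barrier, counted from the reactant at its lowest located minimum, by 6.0 kcal/mol; both barriers are in electronic energy in the gas phase. For the third, set against B3LYP-D3(BJ)/def2-SVP, ωB97X-D/def2-TZVP//B3LYP-D3(BJ)/def2-SVP raises the barrier, counted from the reactant at its lowest located minimum, by 5.9 kcal/mol; both barriers are in electronic energy in the gas phase.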